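`C[S@@:5]([CH2:1][C:2](Cl)=[CH2:4])=[N:7]C(=O)c1cccc(C#N)c1`

Trust nothing yet; start with the drawing. S5 carries a methyl group, the carbon C1 and a double bond to N7. N7 bears an acyl group, and the aryl ring of that group holds a cyano group. C1 is joined to C2, C2 bears a chlorine, and a double bond links C2 to the methylene end C4.

The step as drawn is `C[S@@:5]([CH2:1][C:2](Cl)=[CH2:4])=[N:7]C(=O)c1cccc(C#N)c1>>C[S:5][N:7](C(=O)c1cccc(C#N)c1)[CH2:4][C:2](Cl)=[CH2:1]`.

As drawn, from left to right, this step is a [2,3] rearrangement of an allyl sulfilimine to an N-allyl sulfenamide.

What must change can be read off both sides. C4-N7 forms as a new bond and C1-S5 breaks. C2-C1 rises to a double bond, and C4-C2 and S5-N7 each drop to a single bond.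

What would one expect from the structures alone? The forecaster reasoned that the allyl unit would shift across a cyclic array in a single concerted stage, with no intermediate. The forecaster judged the carbon-sulfur bond long and weak, so C1-S5 should loosen ahead of the closure of C4-N7. The forecaster assumed that the sulfur-nitrogen double bond would carry electron density on nitrogen, which should give N7 its push toward C4. The forecaster argued that the acyl group would drain that density and raise the barrier; it reasoned that the stability of the product would keep the climb in check. The forecaster reasoned that the exothermic drive would be offset by reorganization of the allyl unit, which should place the transition state near the middle of the path.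

Unless the sentence names something else, read every energy as electronic energy at B3LYP-D3(BJ)/def2-SVP in the gas phase and every barrier as measured from the minimum at the reactant end of the path. The bond orders are of Wiberg's kind, in the IAO basis.

Where do C4-N7 and C1-S5 stand on the way up? In the calculation, at 25% of the stretch of the path in which the bonds change, the electronic energy at B3LYP-D3(BJ)/def2-SVP in the gas phase is 6.3 kcal/mol above the minimum at the reactant end of the path, with C4-N7 at 2.68 Å (bond order 0.07), C1-S5 at 2.07 Å (0.69).

Where does the transition state lie? The transition state is reached at 55% of the stretch of the path in which the bonds change. The blind forecast that the transition state would be central holds: the two forming and breaking bonds have made 44% of their change in bond order at the transition state, on average: by that measure (under 40% early, over 60% late) it is central; where it lies on the way, in per cent of the stretch, is another measure.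

Do C1-S5 and C4-N7 change in step, or does one move ahead? The blind forecast that C1-S5 would change before C4-N7 along the path holds: along the path C4-N7 lags behind C1-S5. C1-S5 has made half of its change by 48% of the stretch of the path in which the bonds change, while C4-N7 has made half of its change by 69% of that stretch.

How high is the pass between the two ends? The calculation gives a barrier of 23.3 kcal/mol in electronic energy above the minimum at the reactant end of the path at ωB97M-V/def2-TZVP//B3LYP-D3(BJ)/def2-SVP in the gas phase. Beside it stands a barrier of 11.3 kcal/mol in electronic energy above the minimum at the reactant end of the path at B3LYP-D3(BJ)/def2-SVP in the gas phase. The blind forecast of 21.0 kcal/mol for the barrier in electronic energy above the minimum at the reactant end of the path at B3LYP-D3(BJ)/def2-SVP in the gas phase turned out 9.7 kcal/mol too high.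

How many stages does the path have? The blind forecast that the path would run in one stage holds: the path has a single stage.

What remains of C1-S5 beyond the transition state, and how far has C4-N7 come? In the computed path, at 74% of the stretch of the path in which the bonds change, the electronic energy at B3LYP-D3(BJ)/def2-SVP in the gas phase is 8.0 kcal/mol above the minimum at the reactant end of the path, with C4-N7 at 1.95 Å (bond order 0.57), C1-S5 at 2.65 Å (0.18).

The point at 74% of that stretch is not the path's end: its energy stands 31.1 kcal/mol above the minimum at the product end of the path. The step has a reaction energy of -23.1 kcal/mol in electronic energy between the minima at the two ends of the path at B3LYP-D3(BJ)/def2-SVP in the gas phase. The def2-SVP basis is too small for the bonds of oxidised sulfur. B3LYP-D3(BJ)/def2-SVP puts this step's reaction energy too low: on the same geometries ωB97M-V/def2-TZVP gives -14.9 kcal/mol.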